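Student: In `CCC(=O)[N-:3][N+:2](C)=[CH2:9].C[C:7]#[C:5]C(F)(F)F>>CCC(=O)[N:3]1[N:2](C)[CH2:9][C:7](C)=[C:5]1C(F)(F)F`, which bonds have to be made and which broken, atom by atom, and what does each molecule bring to the step?

Tutor: Two bonds have to be made, C9-C7 and N3-C5. The step drawn here, read from left to right, is a 1,3-dipolar cycloaddition of an azomethine imine to an alkyne. Let us take the molecules in turn. The azomethine imine `CCC(=O)[N-:3][N+:2](C)=[CH2:9]` is an open chain with formal charges on two neighbouring nitrogens: N3 bears the negative charge and N2 the positive one. N3 also carries a propanoyl group, whose carbonyl carbon is bonded directly to it. N2 carries a methyl group and is double-bonded to C9, a methylene end with two hydrogens. The alkyne `C[C:7]#[C:5]C(F)(F)F` has its triple bond between C7 and C5; C7 carries a methyl group and C5 a trifluoromethyl group.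

Now the other side of the arrow. The product `CCC(=O)[N:3]1[N:2](C)[CH2:9][C:7](C)=[C:5]1C(F)(F)F` is neutral, and it contains a five-membered ring of two nitrogens and three carbons. In that ring the methylene carbon C9 stands between N2 and C7, and C5, with its trifluoromethyl group, is bonded to N3. As for breaking, no pair of bonded atoms comes apart in the drawing. What is lost is bond order: C9-N2 drops to a single bond, and the triple bond C7-C5 drops to a double bond. N3 ends up bonded to N2, the carbonyl carbon and C5, with its formal charge gone, and N2 to N3, its methyl group and C9.

All energies are electronic energies in the gas phase; the geometries come from B3LYP-D3(BJ)/def2-SVP and stay the same at both levels; by reaction energy is meant the difference between the separate, relaxed molecules of the two sides. From M06-2X/def2-TZVP to ωB97M-V/def2-TZVP this step's reaction energy goes from -58.2 kcal/mol to -61.8 kcal/mol, a shift of -3.6 kcal/mol. For this class (137 counted steps), shifts run from -4.0 kcal/mol to -2.5 kcal/mol in eight cases of ten, with a median of -3.2 kcal/mol; this step is among those counted and lies inside that span. As to a further step of the class, take 3.2 kcal/mol off the value at M06-2X/def2-TZVP, and the result estimates its reaction energy at ωB97M-V/def2-TZVP, allowing 0.8 kcal/mol, as far as that span reaches from the median; what the margin covers is the shift's spread among the counted steps, not the error of either level. For this step the rule yields -58.2 kcal/mol less 3.2 kcal/mol, that is -61.4 kcal/mol; the calculation at ωB97M-V/def2-TZVP has -61.8 kcal/mol; 0.4 kcal/mol apart, inside the margin.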